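Look at the reactant first, `FC(F)(F)[C:5](/[CH:1]=[CH:9]\[CH:3]=[CH2:7])=[O:6]`, and read what sits on the reacting atoms. C5 is a carbonyl carbon: it carries O6 by a double bond, a trifluoromethyl group, and the chain atom C1. From C1 the chain runs through C9 and C3 out to C7, a methylene end that bears nothing but its hydrogens. The C1 to C9 double bond is drawn cis, which puts the carbonyl group and the vinyl group on the same side of it. Now the product, `FC(F)(F)[C:5]1=[CH:1][CH:9]=[CH:3][CH2:7][O:6]1`. What is new? O6 is bonded to C7, so a six-membered ring has closed. Only C7-O6 forms as a new bond. The other changes are shifts of the drawn double bonds. C1-C5 rises to a double bond. C3-C9 rises to a double bond. C5-O6 drops to a single bond. C7-C3 drops to a single bond. C9-C1 drops to a single bond. You can write the whole step as `FC(F)(F)[C:5](/[CH:1]=[CH:9]\[CH:3]=[CH2:7])=[O:6]>>FC(F)(F)[C:5]1=[CH:1][CH:9]=[CH:3][CH2:7][O:6]1`.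

What would you guess from the drawings alone? A forecaster who saw only the structures reasoned that a single new bond with a cyclic shift of the double bonds should go through one transition state. It expected no intermediate and no shoulder on the way. The forecaster thought that closures onto a carbonyl oxygen should be easy. The forecaster argued that the trifluoromethyl group on C5 would make O6 a poorer partner for C7, and it reasoned that this should push the barrier up somewhat. The forecaster pictured an even redistribution of electrons at the saddle point, so it expected that point to be neither reactant-like nor product-like.

Now walk along the path with me. Two conventions, each said once: barriers are counted from the minimum at the reactant end of the path; unless something else is named they are given in electronic energy, in the gas phase, at B3LYP-D3(BJ)/def2-SVP; and the bond orders are of Wiberg's kind, in the IAO basis and the charges are IAO charges. Keep your eye on the gap between C7 and O6. Where do these two atoms stand at the start of the stretch? In the calculation, 3% into the stretch of the path in which the bonds change, the electronic energy at B3LYP-D3(BJ)/def2-SVP in the gas phase stands at 11.0 kcal/mol above the minimum at the reactant end of the path; C7-O6 is 2.32 Å long (bond order 0.10). Move on and watch the same pair of atoms again, this time at the top of the profile. There, 44% into that stretch the energy stands at 16.4 kcal/mol; C7-O6 is 1.98 Å long (bond order 0.38). Is this the saddle point? Yes: the transition state lies at 44% of the stretch of the path in which the bonds change.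

How high is the climb? The path itself has a barrier of 16.4 kcal/mol in electronic energy above the minimum at the reactant end of the path at B3LYP-D3(BJ)/def2-SVP in the gas phase. A single-point energy on the same geometries yields a barrier of 16.5 kcal/mol in electronic energy above the minimum at the reactant end of the path at ωB97M-V/def2-TZVP//B3LYP-D3(BJ)/def2-SVP in the gas phase.

That leaves the forecast. On the height, the blind forecast of 21.0 kcal/mol for the barrier in electronic energy above the minimum at the reactant end of the path at B3LYP-D3(BJ)/def2-SVP in the gas phase was 4.6 kcal/mol too high. The blind forecast that the transition state would be central does not hold: judged by how far the bond changes have come, the transition state is early. And as to the course of the path, the forecast that the path would run in one stage holds: along the path the bonds change in one stage.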